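Which bonds have to be made and which broken in `C[C:1](=[CH2:5])[CH-:3][N+:7]#[C:4]c1cccnc1>>C[C:1]1=[CH:3][N:7]=[C:4](c2cccnc2)[CH2:5]1`?

The step drawn here, read from left to right, is a 1,5-electrocyclisation of a C-vinyl nitrile ylide.

One bond is new on the product side: C4-C5 forms, and it closes the ring. No bond is lost outright, as every pair of atoms bonded in the reactant is still bonded in the product. Three drawn bonds change instead. C1-C5, the double bond of the vinyl group, drops to a single bond. C1-C3 rises to a double bond. C4-N7 is drawn triple on the left and double on the right.

What are the molecules on the two sides? Each side holds one molecule, and the atoms are the same on both. The reactant is an open-chain nitrile ylide with two formal charges: C3 carries the negative one and N7 the positive one. The product carries no formal charge. It is a five-membered ring of four carbons and one nitrogen, with a pyridine ring as its substituent.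

What sits at the reacting atoms? C4 carries the pyridine ring, joined through a carbon meta to the ring nitrogen. C5 is a methylene end with two hydrogens. C1 carries a methyl group, and C3 carries one hydrogen.

The class is one in which one molecule becomes another; the geometries, the harmonic frequencies and the energies all come from one level, B3LYP-D3(BJ)/def2-SVP in the gas phase; the two reaction energies told here are taken between the reactant and the product, each at its lowest located minimum, as the product side's energy less the reactant side's; free energies are for ideal gases at 298.15 K, each species at 1 atm. A correction of +3.7 kcal/mol leads from this step's reaction energy of -43.1 kcal/mol in electronic energy to -39.4 kcal/mol in free energy. Zero-point energy and thermal enthalpy give +1.1 kcal/mol of the correction, the entropy term +2.6 kcal/mol.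

Across all classes, over 14,077 computed steps in which one molecule becomes another (none larger than 26 non-hydrogen atoms), 0.0 kcal/mol is the median correction, and from -1.7 kcal/mol to +2.8 kcal/mol lie four in five; a step of an unknown class can go by its electronic reaction energy alone, give or take 2.8 kcal/mol. +3.4 kcal/mol is the median correction of 99 counted steps of this one class; four in five of them lie from +2.6 kcal/mol to +4.0 kcal/mol; the step told here stands inside that range. The reaction energy in free energy of a further step of this class is estimated by its electronic reaction energy plus 3.4 kcal/mol, the margin being 0.8 kcal/mol, as far as that range reaches from the median; it is the correction's spread that the margin measures: how accurate the reaction energy is at this level is another matter.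

This step by the coarser rule: -43.1 kcal/mol unchanged, against -39.4 kcal/mol from the calculation, a gap of 3.7 kcal/mol, outside that rule's margin of 2.8 kcal/mol. The class's rule, worked likewise: -43.1 kcal/mol plus 3.4 kcal/mol gives -39.7 kcal/mol, 0.3 kcal/mol from the computed -39.4 kcal/mol, inside the class's margin of 0.8 kcal/mol; on this step the class's rule is the closer of the two. B3LYP-D3(BJ)/def2-SVP puts this step's electronic reaction energy too high: on the same geometries ωB97M-V/def2-TZVP gives -50.6 kcal/mol.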